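Which bonds have to be made and which are lost in the step `CO[C:9]([CH:5]=[CH2:8])=[CH2:4].C1CC1[C:2](C1CC1)=[S:1]>>CO[C:9]1=[CH:5][CH2:8][S:1][C:2](C2CC2)(C2CC2)[CH2:4]1`, and what does the calculation give for it?

As drawn, from left to right, this step is a hetero-Diels-Alder reaction of a diene with a thiocarbonyl compound.

C4-C2 and C8-S1 have to be made, and these two bonds are new on the product side. C2-S1, C4-C9 and C5-C8 are drawn double on the starting side, and each drops to a single bond. C9-C5 rises to a double bond.

The diene `[CH2:8]=[CH:5][C:9](=[CH2:4])OC` is a chain of four carbons in the sequence C4, C9, C5, C8. Both of its ends, C4 and C8, are methylene groups. C9 carries a methoxy group through its oxygen, and C5 carries one hydrogen. The partner `[S:1]=[C:2](C1CC1)C1CC1` is a thiocarbonyl compound in which C2 is double-bonded to the sulfur S1 and carries two cyclopropyl rings, each attached through one ring carbon; C2 bears no hydrogen. The product `CO[C:9]1=[CH:5][CH2:8][S:1][C:2](C2CC2)(C2CC2)[CH2:4]1` is one molecule, a six-membered ring of one sulfur and five carbons, running S1, C2, C4, C9, C5, C8 and back to S1.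

By reaction energy is meant the difference between the separate, relaxed molecules of the two sides; the energies are electronic, in the gas phase; the two levels differ in how the energy is computed, not in the structures: the geometries are those of B3LYP-D3(BJ)/def2-SVP. For this step the calculation gives a reaction energy of -28.2 kcal/mol at B3LYP-D3(BJ)/def2-SVP and of -22.7 kcal/mol at B3LYP-D3(BJ)/def2-TZVP; that is a shift of +5.5 kcal/mol. Within the class, over 160 counted steps, the same change of level shifts the reaction energy by +5.4 kcal/mol in the median, by +4.4 kcal/mol to +6.3 kcal/mol in eight of ten; not among those counted, this step lies inside that span. As to a further step of the class, its reaction energy at B3LYP-D3(BJ)/def2-SVP plus 5.4 kcal/mol stands for the one at B3LYP-D3(BJ)/def2-TZVP, with a margin of 1.0 kcal/mol (how far that span reaches from its median); it is the shift's spread that the margin measures: how near either level comes to the true value is another matter. For this step the rule yields -28.2 kcal/mol plus 5.4 kcal/mol, that is -22.8 kcal/mol; the value computed at B3LYP-D3(BJ)/def2-TZVP is -22.7 kcal/mol; the difference, 0.1 kcal/mol, is inside the margin; taken over unchanged, the value at B3LYP-D3(BJ)/def2-SVP would lie 5.5 kcal/mol from the one at B3LYP-D3(BJ)/def2-TZVP. On the same geometries the more reliable ωB97M-V/def2-TZVP gives this step a reaction energy of -31.9 kcal/mol.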